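`CC(=O)[C:3]1=[C:10](C)[N:5](c2ccccc2)[C:2](=[O:7])[C:6]1=[O:8]`

A phenyl group sits on N5, a methyl group on C10 and an acetyl group on C3, while C2 and C6 are neighbouring carbonyl carbons that carry O7 and O8. The reactant is built on a five-membered ring. C3 and C10 share its carbon-carbon double bond. The step is drawn as `CC(=O)[C:3]1=[C:10](C)[N:5](c2ccccc2)[C:2](=[O:7])[C:6]1=[O:8]>>CC(=O)[C:3](/[C:10](C)=[N:5]/c1ccccc1)=[C:6]=[O:8].[C-:2]#[O+:7]`. As drawn, from left to right, this step is a loss of carbon monoxide from a pyrrole-2,3-dione to an imidoylketene. Two bonds must break, N5-C2 and C2-C6, and C2 leaves with O7 as carbon monoxide. In the open chain that remains, N5-C10 rises to a double bond, C3-C10 drops to a single bond, and C6-C3 rises to a double bond.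

From these structures the forecaster reasoned that N5-C2 and C2-C6 would break in one motion. It thought the nitrogen lone pair would help push electrons toward C10. It reasoned that the phenyl group on N5 should stabilise the emerging imine. It expected the acetyl and methyl groups to lower the saddle point through an extended conjugated chain. It also reasoned that cutting two sigma bonds at once would be costly. The triple bond to O7 was thought to form only late on the path. The forecaster pictured a thermal extrusion that would need strong heating. For the overall balance, the forecaster reasoned that the two lost single bonds would be closely offset by the new double bonds and the stronger carbon-oxygen bond. It judged the ketene to be a relatively high-energy group, and it expected the electronic energy to be modestly uphill.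

The level is ωB97M-V/def2-TZVP//B3LYP-D3(BJ)/def2-SVP in the gas phase and the energies are given in electronic energy, unless something else is named; a barrier is counted from the reactant at its lowest located minimum. The saddle point stands at a barrier of 42.1 kcal/mol in electronic energy above the reactant at its lowest located minimum at ωB97M-V/def2-TZVP//B3LYP-D3(BJ)/def2-SVP in the gas phase. The blind forecast of 34.0 kcal/mol for the barrier in electronic energy above the reactant at its lowest located minimum at ωB97M-V/def2-TZVP//B3LYP-D3(BJ)/def2-SVP in the gas phase was 8.1 kcal/mol too low. The path has a starting point of its own, which gives a barrier of 42.1 kcal/mol in electronic energy above the minimum at the reactant end of the path at ωB97M-V/def2-TZVP//B3LYP-D3(BJ)/def2-SVP in the gas phase.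

Turning to the level of theory, keeping the structures of the saddle point and of the minima on both sides as B3LYP-D3(BJ)/def2-SVP gave them, the barrier in electronic energy above the reactant at its lowest located minimum in the gas phase is 45.3 kcal/mol at B3LYP-D3(BJ)/def2-SVP, 42.5 kcal/mol at B3LYP-D3(BJ)/6-31G(d), 51.8 kcal/mol at ωB97X-D/def2-SVP and 42.1 kcal/mol at ωB97M-V/def2-TZVP. In one direction, in electronic energy in the gas phase, the change from B3LYP-D3(BJ)/def2-SVP to B3LYP-D3(BJ)/6-31G(d)//B3LYP-D3(BJ)/def2-SVP lowers the barrier, counted from the reactant at its lowest located minimum, by 2.8 kcal/mol. In the other direction, in electronic energy in the gas phase, the change from B3LYP-D3(BJ)/def2-SVP to ωB97X-D/def2-SVP//B3LYP-D3(BJ)/def2-SVP raises the barrier, counted from the reactant at its lowest located minimum, by 6.5 kcal/mol. The medium comes next: going from the gas phase to a conductor-like polarizable continuum model of toluene at B3LYP-D3(BJ)/def2-SVP, in electronic energy, raises the barrier, counted from the reactant at its lowest located minimum, by 2.9 kcal/mol, and going from the gas phase to the SMD (solvation model based on density) continuum model of toluene at B3LYP-D3(BJ)/def2-SVP, in electronic energy, raises the barrier, counted from the reactant at its lowest located minimum, by 4.4 kcal/mol. For the other solvent, going from the gas phase to a conductor-like polarizable continuum model of acetonitrile at B3LYP-D3(BJ)/def2-SVP, in electronic energy, raises the barrier, counted from the reactant at its lowest located minimum, by 5.3 kcal/mol, and going from the gas phase to the SMD (solvation model based on density) continuum model of acetonitrile at B3LYP-D3(BJ)/def2-SVP, in electronic energy, raises the barrier, counted from the reactant at its lowest located minimum, by 6.8 kcal/mol.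

The step ends on a 25.9 kcal/mol reaction energy in electronic energy between the minima at the two ends of the path at ωB97M-V/def2-TZVP//B3LYP-D3(BJ)/def2-SVP in the gas phase. Beside it stands a 34.8 kcal/mol reaction energy in electronic energy between the minima at the two ends of the path at B3LYP-D3(BJ)/def2-SVP in the gas phase. The step also carries a 28.6 kcal/mol reaction energy in electronic energy between the separate, relaxed molecules of the two sides at ωB97M-V/def2-TZVP//B3LYP-D3(BJ)/def2-SVP in the gas phase. The blind forecast of 7.0 kcal/mol for the reaction energy in electronic energy between the separate, relaxed molecules of the two sides at ωB97M-V/def2-TZVP//B3LYP-D3(BJ)/def2-SVP in the gas phase was 21.6 kcal/mol too low.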